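The structures as drawn, `[CH3:7][OH:4].C/[N:9]=[CH:5]/c1ccccc1Cl>>[CH2:7]=[O:4].C[NH:9][CH2:5]c1ccccc1Cl`, place a methyl group on N9 of the imine and a benzene ring on C5, and that ring carries chlorine on the carbon adjacent to the one bonded to C5. The step drawn here, read from left to right, is an uncatalysed transfer of two hydrogens from an alcohol to an imine. The alcohol is methanol: C7 bears three hydrogens, H7 among them, and O4 bears H4. The imine carbon C5 bears one hydrogen and is doubly bonded to N9, which has no hydrogen as drawn. On the right stand formaldehyde and an amine. H7 passes from C7 to C5: H7-C7 breaks and H7-C5 forms. H4 passes from O4 to N9: O4-H4 breaks and H4-N9 forms. C7-O4 rises to a double bond, and C5-N9 drops to a single bond. In the amine, C5 carries two hydrogens and the benzene ring, and N9 carries the former H4, the methyl group and C5. All barriers rest on electronic energies from B3LYP-D3(BJ)/def2-SVP; the zero of every barrier is the separated molecules; the structures are the gas-phase ones throughout, and a solvent model is laid on them in single-point calculations. This step has a barrier of 19.7 kcal/mol in the gas phase and one of 20.7 kcal/mol in a conductor-like polarizable continuum model of acetonitrile; that makes a shift of +1.0 kcal/mol. Taking the 167 counted steps of the class together, the shift of the barrier has +1.3 kcal/mol as its median and +0.6 kcal/mol to +1.9 kcal/mol as the span of eight in ten; this step is one of the counted; it lies within that span. When a further step of the class is taken up, the estimate of the barrier in the conductor-like model of acetonitrile is the value in the gas phase plus 1.3 kcal/mol; that estimate has a margin of 0.7 kcal/mol (so far does the span reach from its median); such a margin leaves the continuum model's own error aside; the margin of this class is larger than half of its median shift (0.7 kcal/mol against 1.3 kcal/mol): in eight of ten counted steps the barrier shifts the same way, by +0.6 kcal/mol at one end and +1.9 kcal/mol at the other. Carried out on this step, the rule gives 19.7 kcal/mol plus 1.3 kcal/mol, that is 21.0 kcal/mol, beside 20.7 kcal/mol computed in the conductor-like model of acetonitrile, and that leaves 0.3 kcal/mol, inside the margin; the barrier in the gas phase, left as it is, lies 1.0 kcal/mol from the value computed in the conductor-like model of acetonitrile. On the same geometries the more reliable ωB97M-V/def2-TZVP gives this step a gas-phase barrier of 29.9 kcal/mol.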